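`O=[N+]([O-])c1cccc([C@H:3]2[CH:2]=[CH:4][CH2:6][S@:5](=O)[O:1]2)c1`

What does putting a difluoromethyl group in place of a 3-nitrophenyl group on C3 do to the loss of sulfur dioxide from this ring?

Start with the drawing, `O=[N+]([O-])c1cccc([C@H:3]2[CH:2]=[CH:4][CH2:6][S@:5](=O)[O:1]2)c1`. The six-membered ring runs O1, S5, C6, C4, C2, C3, and the 3-nitrophenyl group sits on C3, the carbon that also carries O1. The second member, `O=[S@]1CC=C[C@H](C(F)F)O1`, has a difluoromethyl group on that same carbon and is otherwise alike. The group therefore stands directly on a reacting atom. The reaction as drawn is `O=[N+]([O-])c1cccc([C@H:3]2[CH:2]=[CH:4][CH2:6][S@:5](=O)[O:1]2)c1>>O=[N+]([O-])c1cccc(/[CH:3]=[CH:2]/[CH:4]=[CH2:6])c1.O=[S:5]=[O:1]`. Two bonds break, C6-S5 and C3-O1, and sulfur dioxide leaves. O1-S5, C2-C3 and C6-C4 rise to double bonds, and C4-C2 drops to a single bond, leaving a diene with the group at one end.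

From the structures one would expect C3 to take on some positive and radical character as its double bond to C2 forms. The forecaster reasoned that an aryl group on C3 would spread that character out, and that a meta nitro group would weaken this only in part. The forecaster argued that the aryl group would also make the carbon-oxygen bond benzylic and easier to stretch. The conjugation of the aryl diene should already be felt in part at the transition state. The forecaster thought that a difluoromethyl group would destabilize positive character on C3 and offer no pi system. The forecaster expected the 3-nitrophenyl member to have the lower barrier, and it guessed a size for the gap.

For the energies, barriers are counted from the reactant at its lowest located minimum; unless something else is named they are given in electronic energy, in the gas phase, at ωB97M-V/def2-TZVP//B3LYP-D3(BJ)/def2-SVP. The blind forecast that the 3-nitrophenyl member would have the lower barrier holds: the barrier in electronic energy above the reactant at its lowest located minimum at ωB97M-V/def2-TZVP//B3LYP-D3(BJ)/def2-SVP in the gas phase for the difluoromethyl member, 27.6 kcal/mol, is higher than that for the 3-nitrophenyl member, 21.7 kcal/mol. On the size of the gap, the blind forecast of 3.0 kcal/mol for the gap by which the 3-nitrophenyl member would lie below the other, both barriers taken in electronic energy above the reactant at its lowest located minimum at ωB97M-V/def2-TZVP//B3LYP-D3(BJ)/def2-SVP in the gas phase, came out 2.9 kcal/mol too small. With the difluoromethyl group on C3, the barrier in electronic energy above the reactant at its lowest located minimum at ωB97M-V/def2-TZVP//B3LYP-D3(BJ)/def2-SVP in the gas phase of the difluoromethyl member lies 5.9 kcal/mol above that of the 3-nitrophenyl member.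

Now look at each transition state, one bond at a time. The changed group stands on C3, and the bond that breaks at C3 is C3-O1. The bond orders are of Wiberg's kind, in the IAO basis and the charges are IAO charges, at B3LYP-D3(BJ)/def2-SVP. In the calculation, at this end of the ring, the two members are about the same in the C3-O1 distance, the charge on O1 and the charge on S5, all at the transition state. The other bond that breaks is C6-S5, at the methylene end of the ring. There, in the optimised structures, C6-S5 at the transition state of the difluoromethyl member, 2.30 Å, is longer than that bond at the transition state of the 3-nitrophenyl member, 2.19 Å. On C6 the two members show C6 with a charge of -0.37 e at the transition state of the 3-nitrophenyl member and C6 with a charge of -0.35 e at the transition state of the difluoromethyl member. Back on C3, the atom that carries the change, the charge on C3 at the transition state of the difluoromethyl member, -0.01 e, is more negative than that at the transition state of the 3-nitrophenyl member, 0.02 e. On the path as a whole, the transition state is central in both members. As for where the step ends, the reaction energy in electronic energy between the separate, relaxed molecules of the two sides at ωB97M-V/def2-TZVP//B3LYP-D3(BJ)/def2-SVP in the gas phase for the difluoromethyl member, 8.6 kcal/mol, is higher than that for the 3-nitrophenyl member, 6.1 kcal/mol.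

Does the barrier go along with a bond length at the transition state here?

In this pair the lower barrier in electronic energy above the reactant at its lowest located minimum at ωB97M-V/def2-TZVP//B3LYP-D3(BJ)/def2-SVP in the gas phase goes with the shorter C6-S5 distance at the transition state.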